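In `C=C/[CH:8]=[N+:2](\C)[CH2-:3].C[C:9]#[C:6]c1ncco1>>C=C[C@@H:8]1[N:2](C)[CH2:3][C:9](C)=[C:6]1c1ncco1`, two bonds have to be made, C8-C6 and C3-C9, and none has to be broken outright: C8-N2 drops to a single bond and C6-C9 drops to a double bond. As drawn, from left to right, this step is a 1,3-dipolar cycloaddition of an azomethine ylide to an alkyne. The ylide `C=C/[CH:8]=[N+:2](/[CH2-:3])C` has its three-atom unit in C8, N2 and C3. C8 carries one hydrogen and a vinyl group and is drawn double-bonded to N2. N2 carries the formal positive charge and a methyl group. C3 is a methylene end with the formal negative charge. The alkyne `C[C:9]#[C:6]c1ncco1` has its triple bond between C9 and C6. C9 carries a methyl group, and C6 carries an oxazole ring, joined through the ring carbon that stands between the ring's nitrogen and oxygen. The product `C=C[C@H:8]1[C:6](c2ncco2)=[C:9](C)[CH2:3][N:2]1C` has a new five-membered ring of N2, C3, C9, C6 and C8, with no formal charges. C8 is now a stereocentre bearing hydrogen and the vinyl group, and N2 is a neutral amine nitrogen. Electronic energies in the gas phase, barriers from the complex of the two partners; both levels on geometries from B3LYP-D3(BJ)/def2-SVP. This step's barrier is 5.6 kcal/mol at B3LYP-D3(BJ)/def2-SVP and 6.0 kcal/mol at ωB97M-V/def2-TZVP: it moves by +0.4 kcal/mol. In its class the 37 steps computed alike have a median move of +0.9 kcal/mol; eight of ten are found in the span from -0.1 kcal/mol to +1.5 kcal/mol: this step lies inside that span. The median move of the class, +0.9 kcal/mol, falls short of the allowance in size, so the allowance weighs more; for a next step of this class computed alike, add the class's median to its barrier at B3LYP-D3(BJ)/def2-SVP and allow 1.0 kcal/mol either way for the barrier at ωB97M-V/def2-TZVP: eight of ten or more of the steps counted came within the allowance. If nothing is added, this step's barrier at B3LYP-D3(BJ)/def2-SVP is 0.4 kcal/mol off the one at ωB97M-V/def2-TZVP; the sum with the median is 6.5 kcal/mol, 0.5 kcal/mol the distance left: within the allowance; here the barrier at B3LYP-D3(BJ)/def2-SVP taken as it is lies nearer than the sum. The 37 steps counted do not include this step.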